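What barrier does this hydrogen-losing step carry, and what margin do I keep when I use its numbers on a further step of its kind?

The ring of atoms in which the bonds change belongs to this step, with labels on the reacting atoms: `[H]/N=C(\C#N)[NH:7][CH2:3]C>>[H]/N=C(C#N)/[N:7]=[CH:3]/C.[H][H]`. The steps classed with this one are steps that start from one molecule, taken from two public data sets and computed anew; they share one pattern of bonds with it: a hydrogen-hydrogen bond forms, a carbon-hydrogen bond breaks, a hydrogen-nitrogen bond breaks and a carbon-nitrogen single bond becomes a double bond. The class takes in which changing bonds share an atom and leaves out all else in a structure; in size the members go up to 8 non-hydrogen atoms.

Take the reactant as drawn: one open-chain molecule with a central carbon that carries three neighbours. One is a cyano group, one is a nitrogen held by a double bond and bearing a hydrogen of its own, and one is N7. N7 bears H7 and is joined by a single bond to C3. C3 is the methylene end of an ethyl group: it bears H3, a further hydrogen and a methyl group. At the saddle point the reacting atoms form a ring of four: C3, H3, H7 and N7, in that order round it. Two bonds break in this step, C3-H3 and N7-H7. H3 and H7 are then joined in the one bond that forms, H3-H7, and leave as a hydrogen molecule, `[H][H]`. C3-N7 rises to a double bond. What is new in the other product, `[H]/N=C(C#N)/[N:7]=[CH:3]/C`, is that double bond: N7 now bears the central carbon and C3, and C3 bears its methyl group and one hydrogen.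

Measured from the minimum at the reactant end of the path, the two barriers share one level, B3LYP-D3(BJ)/def2-SVP, which also gave geometries and harmonic frequencies; the gas counts as ideal, 1 atm, 298.15 K; in this class one molecule passes through the saddle point. A free energy of activation holds more than the electronic barrier: the changes in zero-point energy and thermal enthalpy, and the entropy change times minus the temperature. This step's barrier goes from 97.0 kcal/mol in electronic energy to 92.1 kcal/mol in free energy: by -4.9 kcal/mol. -7.0 kcal/mol is the median correction over 50 of the class's steps, and -8.6 kcal/mol to -6.2 kcal/mol holds four in five of them; the step told here lies over that range. With 7.0 kcal/mol taken off, the electronic barrier met the barrier in free energy within 1.6 kcal/mol in at least four of five counted steps; the same serves for a further step of the class. What the median correction gives here, 90.0 kcal/mol, misses the computed 92.1 kcal/mol by 2.1 kcal/mol: outside the margin.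

How often such an estimate holds was counted on some computed cases of the class; for further cases it may hold less often.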